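`Fc1cccc(/[CH:8]=[S+:3]/[O-:9])c1.CS[CH:7]=[CH2:4]>>CS[C@H:7]1[O:9][S:3][C@H:8](c2cccc(F)c2)[CH2:4]1`

`Fc1ccccc1/[CH:8]=[S+:3]/[O-:9].CS[CH:7]=[CH2:4]>>CS[C@H:7]1[O:9][S:3][C@H:8](c2ccccc2F)[CH2:4]1`

Taken from left to right as drawn, each of the two reactions is a 1,3-dipolar cycloaddition of a sulfine (a thiocarbonyl oxide) to an alkene.

A single change separates the 3-fluorophenyl member from the 2-fluorophenyl member: the ring position of one fluorine atom on the aryl group. On the left-hand side of each reaction stand two molecules: a sulfine with the chain O9-S3-C8, where C8 carries the aryl group and a hydrogen, and an alkene, C4-C7, whose C7 carries a methylthio group and whose C4 is a methylene end. On the right-hand side stands one molecule, built around a saturated ring of five atoms: C7, O9, S3, C8 and C4. In both members the right-hand side has two bonds that the left-hand side has not: C8-C4 and O9-C7. C8-S3, drawn double on the left-hand side, drops to a single bond, and C4-C7 drops to a single bond as well. The positive charge drawn on S3 and the negative charge drawn on O9 are gone. The changed group sits directly on C8, an atom whose bonds change, on both sides of the reaction. Within that group, the 2-fluorophenyl member has its fluorine on the ring carbon next to the one bonded to C8; the 3-fluorophenyl member has it one ring carbon beyond that.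

The reaction energies compared are electronic ones, for the gas phase; a reaction energy is, for both members, the difference between the separate, relaxed molecules of the two sides, left-hand side subtracted from right-hand side; lower means more negative or less positive, and a lower member is named only where the two differ by more than 1.0 kcal/mol; reactants and products keep the structures optimised at B3LYP-D3(BJ)/def2-SVP, at whichever level their energy is computed.

The 3-fluorophenyl member has a reaction energy of -37.3 kcal/mol at M06-2X/def2-TZVP, the 2-fluorophenyl member one of -36.3 kcal/mol: a difference of 1.0 kcal/mol, too close to call.

The 3-fluorophenyl member's reaction energy at ωB97M-V/def2-TZVP amounts to -37.7 kcal/mol, the 2-fluorophenyl member's to -36.6 kcal/mol; the 3-fluorophenyl member's reaction energy is the lower of the two, by 1.1 kcal/mol.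

Subtracting the 3-fluorophenyl member's reaction energy from the 2-fluorophenyl member's gives the energy of a formal exchange: the 2-fluorophenyl member's reaction forwards, the 3-fluorophenyl member's backwards.

The shifts from M06-2X/def2-TZVP to ωB97M-V/def2-TZVP are -0.4 kcal/mol (the 3-fluorophenyl member) and -0.3 kcal/mol (the 2-fluorophenyl member); the difference between the two changes by 0.1 kcal/mol, from +1.0 kcal/mol to +1.1 kcal/mol.

The count for this class covers 480 pairs built from 376 reactions: the median shift of a reaction energy is 0.6 kcal/mol in size, the median change of a difference 0.3 kcal/mol; eight in ten differences change by 0.7 kcal/mol or less; of 354 pairs with a lower member at M06-2X/def2-TZVP, that member is still the lower at ωB97M-V/def2-TZVP in 334, the other one in none, and the call is too close in 20; the pairs counted for the class include this pair.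

For a pair of the class that was not counted, take the difference as it stands at M06-2X/def2-TZVP and use that value at ωB97M-V/def2-TZVP: eight pairs out of ten stay within 0.7 kcal/mol; the ranking is kept in 334 of 354 ranked pairs; one reaction energy alone shifts by 0.6 kcal/mol in the median, at least double the 0.3 kcal/mol of a difference; the 0.7 kcal/mol reflects how the differences scatter, not how accurate either level is.

For this pair the rule is off by 0.1 kcal/mol, a miss within the 0.7 kcal/mol that covers eight pairs in ten; at M06-2X/def2-TZVP no lower member can be named, while at ωB97M-V/def2-TZVP the 3-fluorophenyl member lies lower.

How often such an estimate holds was counted on some computed cases of the class; for further cases it may hold less often.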